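`C[N:6]=[N+:8]=[N-:7].C[C:5](C)=[CH:2]C1CCC1>>C[N:6]1[N:8]=[N:7][C:5](C)(C)[C@H:2]1C1CCC1`

`C[N:6]=[N+:8]=[N-:7].C[C:5](C)=[CH:2]C1OCCO1>>C[N:6]1[N:8]=[N:7][C:5](C)(C)[C@@H:2]1C1OCCO1`

Taken from left to right as drawn, each of the two reactions is a 1,3-dipolar cycloaddition of an azide to an alkene.

The single change between the two structures is the group on C2: a four-membered all-carbon ring in the cyclobutyl member, and a five-membered ring with two oxygen atoms in the 1,3-dioxolan-2-yl member. The left-hand side of each reaction holds two molecules, the azide and an alkene. The azide is a chain of three nitrogen atoms, N6, N8 and N7, with a methyl group on N6, a positive formal charge on N8 and a negative one on N7. The alkene has a double bond between C2 and C5, two methyl groups on C5, and on C2 a hydrogen and the varied group. The right-hand side holds one molecule, a five-membered ring of N6, N8, N7, C5 and C2 that carries no formal charges. Two bonds form in both members, N6-C2 and N7-C5. C2-C5 drops to a single bond, and so does N6-N8; no bond breaks outright. On each side the varied group sits directly on C2, an atom whose bonds change, and is attached through a ring carbon. In the 1,3-dioxolan-2-yl member both oxygen atoms are bonded to that ring carbon, one atom away from C2.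

Which member has the lower, that is the more negative, reaction energy is said only for differences above 1.0 kcal/mol; neither the kind of energy nor the medium changes: each number is an electronic reaction energy in the gas phase; one definition serves both members: right-hand side less left-hand side, taken between the separate, relaxed molecules of the two sides; the same structures, those optimised at B3LYP-D3(BJ)/def2-SVP, are used at both levels. The cyclobutyl member's reaction energy at M06-2X/def2-TZVP amounts to -31.2 kcal/mol, the 1,3-dioxolan-2-yl member's to -33.0 kcal/mol; the 1,3-dioxolan-2-yl member's reaction energy is the lower of the two, by 1.8 kcal/mol. For the reaction energy at ωB97M-V/def2-TZVP the calculation returns -34.7 kcal/mol for the cyclobutyl member and -36.3 kcal/mol for the 1,3-dioxolan-2-yl member; the difference comes to 1.6 kcal/mol, and the lower value belongs to the 1,3-dioxolan-2-yl member. On paper, the 1,3-dioxolan-2-yl member's reaction forwards and the cyclobutyl member's backwards add up to an exchange, whose energy is the 1,3-dioxolan-2-yl member's reaction energy less the cyclobutyl member's. The shifts from M06-2X/def2-TZVP to ωB97M-V/def2-TZVP are -3.5 kcal/mol (the cyclobutyl member) and -3.3 kcal/mol (the 1,3-dioxolan-2-yl member); the difference between the two changes by 0.2 kcal/mol, from -1.8 kcal/mol to -1.6 kcal/mol. In this class, where 837 pairs of 758 reactions are counted, signs aside, the median is 3.3 kcal/mol for a reaction energy's shift and 0.2 kcal/mol for a difference's change, and 0.4 kcal/mol bounds the change in eight pairs out of ten; of 538 pairs with a lower member at M06-2X/def2-TZVP, that member is still the lower at ωB97M-V/def2-TZVP in 514, the other one in none, and the call is too close in 24; this pair was itself counted for the class. On a further pair from this class, the difference at M06-2X/def2-TZVP is kept as the estimate at ωB97M-V/def2-TZVP, with 0.4 kcal/mol either way covering eight cases out of ten; of the 538 ranked pairs the ranking survives in 514; for a single reaction energy the median shift is 3.3 kcal/mol: at least twice a difference's 0.2 kcal/mol; what is measured is the change of level, not the error of either level. The rule, applied to this pair, misses by 0.2 kcal/mol, within the 0.4 kcal/mol allowed; at M06-2X/def2-TZVP as at ωB97M-V/def2-TZVP, the lower reaction energy belongs to the 1,3-dioxolan-2-yl member.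

How often such an estimate holds was counted on some computed cases of the class; for further cases it may hold less often.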